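The bonds that have to be made or changed in `O=[N+]([O-])c1cccc([C:2](=[O:1])[N-:7][N+:4]#[C:5]c2ccccc2)c1>>O=[N+]([O-])c1cccc(-[c:2]2[o:1][c:5](-c3ccccc3)[n:4][n:7]2)c1` all lie among five atoms: O1, C2, N7, N4 and C5. The step drawn here, read from left to right, is a ring closure of an N-acyl nitrile imine to a 1,3,4-oxadiazole.

The reactant is an open chain of these five atoms, with an aryl ring at each of its carbons. O1 is a carbonyl oxygen, doubly bonded to C2. Besides O1, C2 carries a benzene ring with a nitro group in the meta position, and it is singly bonded to N7. N7 bears a formal negative charge and is singly bonded to N4. N4 bears a formal positive charge and is triply bonded to C5, the terminal carbon of the chain, which carries an unsubstituted phenyl ring. The two charges on N7 and N4 cancel, as do the two within the nitro group, and the molecule as drawn is neutral.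

One bond forms in this step: C5-O1 joins the carbonyl oxygen to the terminal carbon. Three bonds of the chain change their order. C2-O1 drops to a single bond. N7-C2 gains double-bond character. C5-N4 drops from a triple bond to a double bond as drawn. N4 and N7 stay joined, no hydrogen moves, and no atom leaves; reactant and product are isomers. The nitro group and the two benzene rings have the same bonds on both sides of the arrow.

What is new in the product is a five-membered ring of one oxygen, two carbons and two nitrogens. N4 and N7 are now ring nitrogens with no formal charge, and O1 is a ring oxygen between the two carbons. C2 bears the nitro-substituted benzene ring, and C5 bears the phenyl ring.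

In this class one molecule passes through the saddle point; level, geometries and harmonic frequencies: B3LYP-D3(BJ)/def2-SVP; an ideal gas, 298.15 K, 1 atm; barriers count from the reactant at its lowest located minimum. A Gibbs free energy of activation adds to the electronic barrier the changes in zero-point energy, thermal enthalpy and, times minus the temperature, entropy. This reaction's barrier: 7.1 kcal/mol in electronic energy, 7.7 kcal/mol in free energy; the correction is +0.6 kcal/mol. One molecule keeps its translation and nearly all its rotation: the entropy term alone comes to +1.6 kcal/mol. Four in five of 97 counted reactions of the class show a correction from +0.4 kcal/mol to +1.4 kcal/mol, median +0.8 kcal/mol; here it lies inside that range. What to try on a further reaction of the class: add 0.8 kcal/mol, allow a margin of 0.6 kcal/mol; at least four cases in five stayed inside that. 7.1 kcal/mol plus 0.8 kcal/mol makes 7.9 kcal/mol; computed: 7.7 kcal/mol; the gap, 0.2 kcal/mol, lies inside the margin.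

How often such an estimate holds was counted on some computed cases of the class; for further cases it may hold less often.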